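`Brc1ccc([S@:4]([S:5][CH3:7])=[O:3])cc1>>[CH2:7]=[S:5].Brc1ccc([S:4][OH:3])cc1`

`CC[S@@:4](=[O:3])[S:5][CH3:7]>>CC[S:4][OH:3].[S:5]=[CH2:7]`

Taken from left to right as drawn, the one reaction is a syn elimination of a thiosulfinate over five centres, giving a thiocarbonyl compound and a sulfenic acid and so is the other.

Only one thing differs between the two: the group on S4, a 4-bromophenyl ring in the 4-bromophenyl member and an ethyl group in the ethyl member. Left-hand side, both members: a single molecule, where S4 carries O3, S5 and that group, and S5 carries a methyl group, C7, with H7 as one of its three hydrogens. Right-hand side, both members: two molecules. One is the thiocarbonyl compound, a methylene end C7 double-bonded to S5, with nothing of the group on it. The other is the sulfenic acid, where S4 carries the group and O3, and O3 carries the former H7. Bond bookkeeping, same for both members: H7-O3 forms, H7-C7 breaks, S5-S4 breaks, S4-O3 drops to a single bond, and C7-S5 rises to a double bond. Where the group sits: bonded directly to S4 on each side, through a ring carbon in the 4-bromophenyl member and through its methylene carbon in the ethyl member. That puts it on an atom whose bonds change, one end of S5-S4.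

A difference of 1.0 kcal/mol or less is too close to call; above that, the lower reaction energy is the more negative or less positive one; the structures of reactants and products were optimised once, at B3LYP-D3(BJ)/def2-SVP, and their harmonic frequencies come from that level too; for both members the reaction energy is taken between the separate, relaxed molecules of the two sides, right-hand side less left-hand side; the four reaction energies are computed at B3LYP-D3(BJ)/def2-SVP for the gas phase; free energy is meant at 298.15 K, with each molecule as an ideal gas at 1 atm; two product molecules have more free motion than the one reactant had, and only the free energy counts that gain of entropy.

The 4-bromophenyl member has a reaction energy of 20.7 kcal/mol in electronic energy, the ethyl member one of 22.3 kcal/mol; the 4-bromophenyl member's reaction energy is the lower of the two, by 1.6 kcal/mol.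

For the reaction energy in free energy the calculation returns 7.0 kcal/mol for the 4-bromophenyl member and 8.3 kcal/mol for the ethyl member; the two differ by 1.3 kcal/mol, with the 4-bromophenyl member the lower.

The difference, the ethyl member's reaction energy less the 4-bromophenyl member's, is itself a reaction energy: that of a formal exchange, the ethyl member's reaction run forwards and the 4-bromophenyl member's run backwards.

The shifts from electronic energy to free energy are -13.7 kcal/mol (the 4-bromophenyl member) and -14.0 kcal/mol (the ethyl member); the difference was +1.6 kcal/mol and becomes +1.3 kcal/mol: a change of 0.3 kcal/mol.

Within the class (64 counted pairs from 51 reactions), signs aside, the median is 13.8 kcal/mol for a reaction energy's shift and 0.3 kcal/mol for a difference's change, and 0.7 kcal/mol bounds the change in eight pairs out of ten; a lower member is named in electronic energy in 52 pairs; in free energy that member stays lower in 50, gives way in none, and the call is too close in 2; this pair is part of that count.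

Looking ahead to the next pair of this class, the difference in electronic energy is kept as the estimate in free energy, with 0.7 kcal/mol either way covering eight cases out of ten; the lower member stays the lower in 50 of 52 pairs that can be ranked; one reaction energy alone shifts by 13.8 kcal/mol in the median, at least double the 0.3 kcal/mol of a difference; what is measured is the change of the kind of energy, not the error of the harmonic treatment.

This pair's own difference changes by 0.3 kcal/mol between the two settings, within the rule's 0.7 kcal/mol; in electronic energy as in free energy, the lower reaction energy belongs to the 4-bromophenyl member.

How often such an estimate holds was counted on some computed cases of the class; for further cases it may hold less often.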